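`Br[c:9]1[cH:6][cH:8]o[cH:1]1.CN(C)/[CH:4]=[CH:2]/C#N`

Six atoms carry all the change, and at the saddle point, which is exo, they close a ring: C1, C9, C6 and C8 from `Br[c:9]1[cH:6][cH:8]o[cH:1]1`, C2 and C4 from `CN(C)/[CH:4]=[CH:2]/C#N`. What has to happen among them? Read off the drawn structures, C8-C2 forms and C1-C4 forms. Inside the furan, C6-C9 rises to a double bond, while C8-C6 drops to a single bond and C9-C1 drops to a single bond. In the alkene partner, C2-C4 drops to a single bond. Bromine stays on C9, the cyano group on C2, the dimethylamino group on C4, and the result is `CN(C)[C@@H]1[C@@H](C#N)[C@@H]2C=C(Br)[C@H]1O2`.

That much is bookkeeping. A sceptic now wants to know what any quoted height refers to. As a convention, the level is B3LYP-D3(BJ)/def2-SVP in the gas phase and the energies are given in electronic energy, unless something else is named; a barrier is counted from the separated molecules. The saddle point and the minima on both sides were optimised there; every other level named below is a single point on those structures.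

How high is the barrier at the geometry's own level? The calculation gives a barrier in electronic energy above the separated molecules at B3LYP-D3(BJ)/def2-SVP in the gas phase that comes to 26.4 kcal/mol. What does the same question return elsewhere? Without the dispersion term and with another basis set, the answer is a barrier in electronic energy above the separated molecules at B3LYP/6-31G(d)//B3LYP-D3(BJ)/def2-SVP in the gas phase that comes to 36.5 kcal/mol. With the term back in place, one finds a barrier in electronic energy above the separated molecules at B3LYP-D3(BJ)/6-31G(d)//B3LYP-D3(BJ)/def2-SVP in the gas phase that comes to 25.3 kcal/mol. Next in line stands a barrier in electronic energy above the separated molecules at B3LYP-D3(BJ)/def2-TZVP//B3LYP-D3(BJ)/def2-SVP in the gas phase that comes to 30.5 kcal/mol. The remaining level yields a barrier in electronic energy above the separated molecules at ωB97X-D/def2-TZVP//B3LYP-D3(BJ)/def2-SVP in the gas phase that comes to 31.6 kcal/mol.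

Does the product lie above or below the two molecules it came from? The geometry's own level has a reaction energy in electronic energy between the separate, relaxed molecules of the two sides at B3LYP-D3(BJ)/def2-SVP in the gas phase that comes to 2.1 kcal/mol. Taken in the order used before, the single points show a reaction energy in electronic energy between the separate, relaxed molecules of the two sides at B3LYP/6-31G(d)//B3LYP-D3(BJ)/def2-SVP in the gas phase that comes to 9.7 kcal/mol, then a reaction energy in electronic energy between the separate, relaxed molecules of the two sides at B3LYP-D3(BJ)/6-31G(d)//B3LYP-D3(BJ)/def2-SVP in the gas phase that comes to -1.2 kcal/mol. After these come a reaction energy in electronic energy between the separate, relaxed molecules of the two sides at B3LYP-D3(BJ)/def2-TZVP//B3LYP-D3(BJ)/def2-SVP in the gas phase that comes to 5.8 kcal/mol and a reaction energy in electronic energy between the separate, relaxed molecules of the two sides at ωB97X-D/def2-TZVP//B3LYP-D3(BJ)/def2-SVP in the gas phase that comes to -1.1 kcal/mol.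

By how much, and in which direction, does each barrier differ from the one at the geometry's own level? Set against B3LYP-D3(BJ)/def2-SVP, B3LYP/6-31G(d)//B3LYP-D3(BJ)/def2-SVP raises the barrier, counted from the separated molecules, by 10.2 kcal/mol, both in electronic energy in the gas phase. Set against B3LYP-D3(BJ)/def2-SVP, B3LYP-D3(BJ)/6-31G(d)//B3LYP-D3(BJ)/def2-SVP lowers the barrier, counted from the separated molecules, by 1.1 kcal/mol, both in electronic energy in the gas phase. Set against B3LYP-D3(BJ)/def2-SVP, B3LYP-D3(BJ)/def2-TZVP//B3LYP-D3(BJ)/def2-SVP raises the barrier, counted from the separated molecules, by 4.2 kcal/mol, both in electronic energy in the gas phase. Set against B3LYP-D3(BJ)/def2-SVP, ωB97X-D/def2-TZVP//B3LYP-D3(BJ)/def2-SVP raises the barrier, counted from the separated molecules, by 5.3 kcal/mol, both in electronic energy in the gas phase.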